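The reactant end of the path, before any bond has started to change, holds a single molecule: a five-membered cyclic ketone that carries a furan ring. The reaction as drawn is `c1coc([C:9]2=[CH:1][CH2:6][C:7](=[O:8])[CH2:2]2)c1>>[O+:8]#[C-:7].c1coc([C:9]([CH:1]=[CH2:6])=[CH2:2])c1`. The step drawn here, read from left to right, is a cheletropic loss of carbon monoxide from a cyclic ketone to a diene.

Read the ketone atom by atom. C7 is the carbonyl carbon, double-bonded to O8, and its two ring neighbours are the methylene carbons C6 and C2. C6 is joined to C1, which bears one hydrogen, and C2 is joined to C9. C1 and C9 are the two ends of the ring's carbon-carbon double bond, and the ring closes through C9, C1, C6, C7 and C2. C9 bears no hydrogen; its substituent is the furan ring, attached through the furan carbon next to the furan oxygen.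

The two methylene carbons are therefore drawn with different surroundings. C2 stands directly on the carbon that bears the furan ring, whereas C6 is separated from that carbon by C1.

Two bonds break, C6-C7 and C2-C7, and both belong to the carbonyl carbon, so C7 leaves the ring with O8 as its one partner. That fragment is carbon monoxide, `[C-:7]#[O+:8]`, in which C7-O8 is drawn as a triple bond where the ketone has a double bond.

What remains is an open chain of four carbons, C2, C9, C1 and C6, the diene `[CH2:6]=[CH:1][C:9](=[CH2:2])c1ccco1`. Within this chain, C6-C1 rises to a double bond, C9-C2 rises to a double bond, and C1-C9 drops to a single bond. C2 and C6 are the two methylene ends of the diene. C9 is an inner carbon of the diene and still bears the furan ring, while C1, the other inner carbon, still bears its one hydrogen. The furan ring is drawn the same on both sides of the arrow.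

How far a bond has come means the share that it has made of its change in Wiberg bond order between the path's two ends; energies are electronic, at B3LYP-D3(BJ)/def2-SVP, in the gas phase, counted from the minimum at the reactant end of the path. The step has a barrier of 54.1 kcal/mol and a reaction energy of +31.9 kcal/mol. The saddle point in numbers: C6-C7 2.23 Å (bond order 0.35) and C2-C7 2.04 Å (bond order 0.46). On the mean the two breaking bonds have come 58% of their way at the saddle point; the 333 steps of its class computed alike show a median of 58%, eight of ten between 56% and 60%: this step lies inside that span. Cut in two at their median reaction energy, +28.4 kcal/mol, these steps stand so: the less uphill half has its saddle points at a median of 57%, the other half at 58%: within a point of each other: in this class the two halves do not part; this step is of the more uphill half. Beside two other classes computed alike, from the most downhill on, each with its median reaction energy and the median of how far the bonds have come at its saddle points: a 1,3-dipolar cycloaddition of a sulfine (a thiocarbonyl oxide) to an alkyne, 405 steps: -57.5 kcal/mol, 30%; a 1,3-dipolar cycloaddition of a nitrone to an alkene, 415 steps: -20.9 kcal/mol, 39%; this step's class, 333 steps: +28.4 kcal/mol, 58%. In this step's class the bonds have come within 2 points of the class's median in eight of ten or more of the steps: so much to allow for on a next step of the class. For steps of this kind the more reliable ωB97M-V/def2-TZVP puts the reaction energy about 4 kcal/mol lower than B3LYP-D3(BJ)/def2-SVP does, which would make it about +28 kcal/mol for this step. At ωB97M-V/def2-TZVP the median reaction energy for this step's class would be about +24 kcal/mol in place of +28.4 kcal/mol. At ωB97M-V/def2-TZVP the median reaction energy for the 1,3-dipolar cycloaddition of a sulfine to an alkyne would be about -50 kcal/mol in place of -57.5 kcal/mol.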